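Groups on the reacting atoms can be read straight from the drawing, `CC/[CH:5]=[N+:7](/C)[CH2-:4].N#CC[C:2]#[CH:8]>>CC[C@H:5]1[N:7](C)[CH2:4][C:2](CC#N)=[CH:8]1`: an ethyl group and one hydrogen sit on C5, a methyl group sits on N7, two hydrogens sit on C4, the cyanomethyl group sits on C2, and one hydrogen sits on C8.

As drawn, from left to right, this step is a 1,3-dipolar cycloaddition of an azomethine ylide to an alkyne.

The ylide, `[CH2-:4]/[N+:7](C)=[CH:5]\CC`, is a chain of three heavy atoms, C5, N7 and C4. N7 carries the formal positive charge and a double bond to C5, and C4 carries the formal negative charge and a single bond to N7. The alkyne, `[CH:8]#[C:2]CC#N`, bears a cyano group and has its triple bond between C2 and C8. The product, `CC[C@@H:5]1[CH:8]=[C:2](CC#N)[CH2:4][N:7]1C`, is one neutral molecule built on a five-membered ring of N7, C4, C2, C8 and C5. Two bonds form to close that ring: C5-C8 joins the ylide's ethyl-bearing carbon to the alkyne's hydrogen-bearing carbon, and C4-C2 joins the methylene end to the alkyne carbon with the cyanomethyl group. No bond is gone outright from the drawing. C5-N7 drops to a single bond, and C8-C2 drops to a double bond. Both formal charges are gone from the product. C5 is a stereocentre there, drawn as one configuration.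

Reaction energies are differences between the separate, relaxed molecules of the two sides; the energies are electronic, in the gas phase; both levels are run on one set of geometries, from B3LYP-D3(BJ)/def2-SVP. This step's reaction energy reads -89.1 kcal/mol at B3LYP-D3(BJ)/def2-SVP and -90.0 kcal/mol at ωB97M-V/def2-TZVP; that is a shift of -0.9 kcal/mol. Among the 482 steps counted for this class, the shift has its median at -3.8 kcal/mol; -5.5 kcal/mol to -1.4 kcal/mol holds eight of ten; this step is among those counted and lies over that span. Given a further step of the class, its reaction energy at B3LYP-D3(BJ)/def2-SVP less 3.8 kcal/mol stands for the one at ωB97M-V/def2-TZVP, give or take 2.4 kcal/mol, that span's farthest reach from its median; such a margin covers the move from one level to the other and says nothing of the error left at the second. This step by the rule: -89.1 kcal/mol less 3.8 kcal/mol comes to -92.9 kcal/mol; the calculation at ωB97M-V/def2-TZVP has -90.0 kcal/mol; the difference, 2.9 kcal/mol, is outside the margin.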